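Two fluorines on one carbon, a hydrogen on one end of a triple bond and a branched carbon on the other end: those are the groups at the reacting atoms in `[F:3][C:7][F:5].CC(C)(c1ccc(Cl)cc1)[C:2]#[CH:6]>>CC(C)(c1ccc(Cl)cc1)[C:2]1=[CH:6][C@:7]1([F:3])[F:5]`. The step drawn here, read from left to right, is an addition of a singlet carbene to an alkyne (a cyclopropene forms).

The carbene is `[F:3][C:7][F:5]`. Its carbon, C7, carries F3 and F5, has two bonds as drawn and bears no formal charge. The alkyne is `CC(C)(c1ccc(Cl)cc1)[C:2]#[CH:6]`, with its triple bond between C2 and C6. C6 is the terminal end and bears one hydrogen. C2 bears a carbon that holds two methyl groups and a chlorophenyl ring, with the chlorine para to the point of attachment.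

Two bonds form, C7-C6 and C7-C2, and both run from the one carbon of the carbene to the two ends of the alkyne. C6-C2 is a triple bond in the alkyne and a double bond in the product, `CC(C)(c1ccc(Cl)cc1)[C:2]1=[CH:6][C@:7]1([F:3])[F:5]`. That product has a three-membered ring made of C2, C6 and C7. The carbene brings one ring atom and the alkyne brings two. C7 now has four single bonds, two of them to fluorine and two to ring carbons. C6 is a ring carbon with a hydrogen on it, and C2 is a ring carbon with the branched group on it.

Barriers are heights above the separated molecules; every structure stays as optimised in the gas phase; a solvent model changes the energy alone; every barrier here is an electronic energy at B3LYP-D3(BJ)/def2-SVP. For this step a barrier of 5.7 kcal/mol in the gas phase stands beside one of 6.9 kcal/mol in a conductor-like polarizable continuum model of acetonitrile; that makes a shift of +1.2 kcal/mol. With 101 steps of this class counted, this change of medium moves the barrier by +1.3 kcal/mol in the median; +0.9 kcal/mol to +1.7 kcal/mol covers eight of ten steps; this step, itself counted, lies within that span. Turning to a further step of this class, add 1.3 kcal/mol to the value in the gas phase, and the result estimates that step's barrier in the conductor-like model of acetonitrile; that estimate has a margin of 0.4 kcal/mol, the farthest that the span runs from its median; that margin is on the change of medium alone. Carried out on this step, the rule gives 5.7 kcal/mol plus 1.3 kcal/mol, that is 7.0 kcal/mol; the calculation in the conductor-like model of acetonitrile gives 6.9 kcal/mol; the two lie 0.1 kcal/mol apart, inside the margin; with nothing added the gap would be 1.2 kcal/mol.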